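Which bonds have to be made and broken here, and between which atoms? Take them from the labels of the reaction `C[Si](C)(C)O[C:5]1=[CH:3][C:4](=[O:10])[C:1](=[O:7])[O:6]1>>C[Si](C)(C)O[C:5]([CH:3]=[C:4]=[O:10])=[O:6].[C-:1]#[O+:7]`.

As drawn, from left to right, this step is a loss of carbon monoxide from a furan-2,3-dione to an alpha-oxoketene.

Start with the reactant, `C[Si](C)(C)O[C:5]1=[CH:3][C:4](=[O:10])[C:1](=[O:7])[O:6]1`, and go round its ring. The ring has five members: C5, C3, C4, C1 and O6, and O6 closes it back onto C5. O6 is the one ring atom that is not carbon. C5 carries the trimethylsilyloxy group outside the ring, and a carbon-carbon double bond joins it to C3, which bears one hydrogen. C4 and C1 are neighbours, and each is a carbonyl carbon: C4 holds O10 and C1 holds O7. That leaves C1 with three neighbours: O6, C4 and O7.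

What has to break? Two single bonds, O6-C1 and C1-C4, and both of them end at C1. What has to form between atoms that were apart in the reactant? Nothing: this step makes no new connection, and each remaining change is a change of order. Cut those two bonds and C1 has O7 as its one partner, which gives `[C-:1]#[O+:7]`. C1-O7 rises to a triple bond.

And the other fragment, `C[Si](C)(C)O[C:5](=[O:6])[CH:3]=[C:4]=[O:10]`? What is new in it is an open chain where the ring stood. O6-C5 rises to a double bond, which makes O6 a carbonyl oxygen on C5. C3-C5 drops to a single bond. C4-C3 rises to a double bond, and C4 now stands between two double bonds as the central carbon of the ketene. The trimethylsilyloxy group stays on C5, and the hydrogen stays on C3.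

In this class one molecule passes through the saddle point; level, geometries and harmonic frequencies: B3LYP-D3(BJ)/def2-SVP; an ideal gas, 298.15 K, 1 atm; barriers count from the reactant at its lowest located minimum.

Added here are the changes in zero-point energy and thermal enthalpy and the entropy term, which is minus the temperature times the change in entropy.

A correction of -3.1 kcal/mol leads from 20.1 kcal/mol in electronic energy to 17.0 kcal/mol in free energy.

One molecule keeps its translation and nearly all its rotation: the entropy term alone comes to -1.2 kcal/mol.

313 reactions counted for the class: a median correction of -4.0 kcal/mol, four in five between -4.5 kcal/mol and -3.2 kcal/mol; here it lies over that range.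

Taking 4.0 kcal/mol off the electronic barrier of each of these reactions gave the one in free energy to within 0.8 kcal/mol in at least four cases in five: the margin to keep.

What the median correction gives here, 16.1 kcal/mol, misses the computed 17.0 kcal/mol by 0.9 kcal/mol: outside the margin.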